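Each of the two nitrogens of the carbodiimide `c1cc([N:1]=[C:7]=[N:6]c2ccncc2)ccn1`, N1 and N6, carries a pyridine ring, joined through the ring carbon across from the ring nitrogen, and the central carbon C7 is bonded to these two nitrogens alone. The partner is formic acid, `[O:4]=[CH:3][OH:5]`, in which C3 bears one hydrogen, a double bond to the carbonyl oxygen O4 and a single bond to the hydroxyl oxygen O5, and O5 carries the acidic hydrogen H5. The product side holds one molecule, `c1cc([NH:1]/[C:7](=[N:6]/c2ccncc2)[O:4][CH:3]=[O:5])ccn1`. The step drawn here, read from left to right, is an addition of a carboxylic acid to a carbodiimide over a ring of six, giving the O-acylisourea.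

Two bonds are new on the product side and one is gone. H5 passes from O5 to N1: O5-H5 breaks and N1-H5 forms. The other new bond, C7-O4, joins the central carbon of the carbodiimide to the former carbonyl oxygen of the acid. N1-C7 drops to a single bond, and N1 in the product bears the former H5, C7 and its pyridine ring. At the acid's carbon, O4-C3 drops to a single bond and C3-O5 rises to a double bond. The two oxygens have exchanged their roles: O4 is the bridging oxygen between C7 and C3, whereas O5, bonded to C3 alone, is the carbonyl oxygen of the formyl group. C7 has three neighbours in the product, N1, N6 and O4, with its double bond drawn to N6.

Reaction energies are differences between the separate, relaxed molecules of the two sides; the two levels differ in how the energy is computed, not in the structures: the geometries are those of B3LYP-D3(BJ)/def2-SVP; the energies are electronic, in the gas phase. From B3LYP/def2-SVP to B3LYP-D3(BJ)/def2-SVP this step's reaction energy goes from -14.5 kcal/mol to -20.2 kcal/mol; the shift is -5.7 kcal/mol. Within the class, over 71 counted steps, the median shift is -5.4 kcal/mol and eight of ten fall between -6.2 kcal/mol and -4.8 kcal/mol; this step, one of those counted, lies inside that span. As to a further step of the class, the class's rule gives that step's reaction energy at B3LYP-D3(BJ)/def2-SVP as the one at B3LYP/def2-SVP less 5.4 kcal/mol, allowing 0.8 kcal/mol (how far that span reaches from its median); the margin tells how well the one level can stand in for the other in this class, not how accurate either is. This step by the rule: -14.5 kcal/mol less 5.4 kcal/mol comes to -19.9 kcal/mol, against -20.2 kcal/mol at B3LYP-D3(BJ)/def2-SVP, 0.3 kcal/mol away, inside the margin; the rule aside, 5.7 kcal/mol separates the value at B3LYP/def2-SVP from the value at B3LYP-D3(BJ)/def2-SVP.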